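In `CC[c:1]1o[cH:9][cH:4][cH:5]1.FC(F)[CH:8]=[O:7]>>CC[C@@:1]12O[C@@H:9]([CH:4]=[CH:5]1)[C@H:8](C(F)F)[O:7]2`, the furan `CC[c:1]1[cH:5][cH:4][cH:9]o1` carries an ethyl group on C1, and the aldehyde `[O:7]=[CH:8]C(F)F` carries a difluoromethyl group on C8. The other furan carbon that reacts, C9, bears hydrogen. Two bonds form in the same step: C9-C8 joins the furan to the carbonyl carbon, and C1-O7 joins it to the carbonyl oxygen. C8-O7, C9-C4 and C5-C1 each drop to a single bond, and C4-C5 rises to a double bond. In the product `CC[C@:1]12[CH:5]=[CH:4][C@H:9](O1)[C@H:8](C(F)F)[O:7]2`, the ring oxygen bridges C1 and C9. The second member is the same reaction with bromine in place of the ethyl group: its furan is `Br[c:1]1[cH:5][cH:4][cH:9]o1`, and its product is `FC(F)[C@H:8]1[O:7][C@:1]2(Br)[CH:5]=[CH:4][C@H:9]1O2`. The varied group stands directly on C1, an atom that gains a bond; C8 and C9 carry the same groups in both members.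

The forecaster reasoned that the difluoromethyl group would make the carbonyl strongly electron-poor and that the nucleophilic character of the furan would govern the barrier. It expected positive charge to build at C1. The forecaster argued that an ethyl group would donate electrons and stabilise that charge. The forecaster judged that the inductive pull of bromine would leave a less nucleophilic furan and a less stabilised charge at C1. The forecaster concluded that the ethyl member should have the lower barrier and that the electronic difference would fix the gap between the two.

Unless the sentence names something else, read every energy as electronic energy at ωB97M-V/def2-TZVP on geometries from B3LYP-D3(BJ)/def2-SVP in the gas phase and every barrier as measured from the separated molecules. The blind forecast that the ethyl member would have the lower barrier holds: the barrier in electronic energy above the separated molecules at ωB97M-V/def2-TZVP//B3LYP-D3(BJ)/def2-SVP in the gas phase for the ethyl member, 14.3 kcal/mol, is lower than that for the bromo member, 17.8 kcal/mol. In the calculation, the barrier in electronic energy above the separated molecules at ωB97M-V/def2-TZVP//B3LYP-D3(BJ)/def2-SVP in the gas phase of the bromo member lies 3.5 kcal/mol above that of the ethyl member. The blind forecast of 2.0 kcal/mol for the gap by which the ethyl member would lie below the other, both barriers taken in electronic energy above the separated molecules at ωB97M-V/def2-TZVP//B3LYP-D3(BJ)/def2-SVP in the gas phase, came out 1.5 kcal/mol too small, which counts as a hit.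

Bond orders are Wiberg bond orders in the IAO basis and charges are IAO charges, at B3LYP-D3(BJ)/def2-SVP. The varied group stands on C1. The next bond to ask about is C1-O7. At the transition state of the ethyl member, C1-O7 is less advanced than C9-C8, and at the transition state of the bromo member, C1-O7 is less advanced than C9-C8. Set side by side, the two members are about the same in the share of its change in bond order that C9-C8 has made, the share of its change in bond order that C1-O7 has made, the charge on C9, the charge on C8 and the charge on O7, all at the transition state. On C1 itself, the charge on C1 at the transition state of the bromo member, 0.21 e, is more negative than that at the transition state of the ethyl member, 0.32 e. Along the path, the transition state is central in both members. At the end of the step, the reaction energy in electronic energy between the separate, relaxed molecules of the two sides at ωB97M-V/def2-TZVP//B3LYP-D3(BJ)/def2-SVP in the gas phase for the ethyl member, -8.3 kcal/mol, is lower than that for the bromo member, -6.5 kcal/mol. Finally, from the method that supplied the geometries, the barrier in electronic energy above the separated molecules at B3LYP-D3(BJ)/def2-SVP in the gas phase for the bromo member, 15.5 kcal/mol, is higher than that for the ethyl member, 12.1 kcal/mol.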